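Faced with `c1(cnc(nc1)OCC(C)(C)[C:8]([O-:1])=O)-c1ccc(N)cc1C.c1c(F)ccc([CH2:3][Br:5])c1>>CC(COc1ncc(cn1)-c1ccc(cc1C)N)([C:8]([O:1][CH2:3]c1ccc(cc1)F)=O)C.[Br-:5]`, the forecaster reasoned that O1 should attack C3 from the back and that bromide should leave from it. The forecaster pictured the anion resting against the benzylic hydrogens and the ring before any bond changes. The barrier would then be a climb out of a stabilised well. Part of that stabilisation would have to be given up at the transition state, and that should keep the barrier from being very small. The forecaster judged the carboxylate a fairly weak nucleophile because its charge was spread over two oxygens. The quaternary carbon next to C8 should make it slightly more electron-rich, and that carbon should cause little trouble at O1. The ring should help at C3 through overlap with the p-like orbital there, and the para fluorine should change little. The forecaster concluded a figure for the barrier from these points.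

Bromide should be a good leaving group, and the step should be clearly exothermic. The forecaster expected a somewhat early transition state from those two points. Both partial bonds at the benzylic carbon should be fairly long. C3-Br5 should be stretched beyond its length in the reactant, and O1-C3 should be long beside its length in the ester. The forecaster guessed one length for each bond from this.

As drawn, one bond forms, O1-C3, and one breaks, C3-Br5. In the product, O1 joins C8 and the benzylic carbon in an ester group, and bromide stands alone as the anion.

What happens here is an SN2 attack on an alkyl halide by a carboxylate.

The origin of both energies and geometries is OrbMol v2, which is a neural network potential.

Barriers count from the complex of both partners, in gas-phase electronic energy, except where stated.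

The step needs a 12.6 kcal/mol barrier. The blind guess of 12.5 kcal/mol for the barrier lies 0.1 kcal/mol under the calculated value. One initial conformer underlies the barrier.

Now the bonds themselves. GFN2-xTB provided both the charges and the Wiberg bond orders. The two bonds at the benzylic carbon carry a bond order of 0.29 for O1-C3 at the transition state and a bond order of 0.49 for C3-Br5. Inside the carboxylate group the calculation gives a bond order of 1.37 for C8-O1.

Call the molecule with the carboxylate the substrate, and its partner the fluorobenzyl bromide. On the charges, the substrate has given up charge at the saddle point, and the fluorobenzyl bromide has taken up charge at the saddle point.

Then the lengths. For the bond that breaks, the optimised structures have C3-Br5 measuring 1.99 Å at the reactant end and C3-Br5 at 2.47 Å in the transition state. The guess of 2.35 Å for C3-Br5 is 0.12 Å shorter than the calculated value. The bond that forms has O1-C3 at 1.45 Å at the path's end and O1-C3 at 2.06 Å in the transition structure. The guess of 2.02 Å for O1-C3 is 0.04 Å shorter than the calculated value. The potential aims to copy ωB97M-V/def2-TZVPD.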